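`CC[CH:5]=[N+:2]=[N-:4].CC(C)[C:1]#[CH:9]`

The ring in which the bonds change has five atoms: C5, N2, N4, C1 and C9. Three of them, C5, N2 and N4, come from the one partner, and two, C1 and C9, from the other. The reaction as drawn is `CC[CH:5]=[N+:2]=[N-:4].CC(C)[C:1]#[CH:9]>>CC[C@H:5]1[N:2]=[N:4][C:1](C(C)C)=[CH:9]1`. As drawn, from left to right, this step is a 1,3-dipolar cycloaddition of a diazo compound to an alkyne.

In the left-hand partner the three atoms form a chain: C5 carries an ethyl group and a hydrogen, N2 stands in the middle, and N4 stands at the end. In the other partner C1 carries the isopropyl group, C9 carries a hydrogen, and a triple bond joins the two. Two new bonds form, C5-C9 and N4-C1, and these two close the ring. C5-N2 drops to a single bond. C9-C1, a triple bond on the left, is a double bond on the right. On the right N2 and N4 are joined by a double bond, C5 still carries its ethyl group and its hydrogen, and C1 its isopropyl group. C9 keeps its hydrogen as well, so the ring holds one carbon-carbon double bond and one nitrogen-nitrogen double bond.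

What the drawing leaves open is how the energy runs along this path and where the atoms stand on the way. Here, the level is B3LYP-D3(BJ)/def2-SVP in the gas phase and the energies are given in electronic energy, unless something else is named; a barrier is counted from the complex of the two partners. For the bonds, charges are IAO charges and bond orders are Wiberg bond orders in the IAO basis.

How far apart do C5 and C9 stand on the climb, and N4 and C1? 25% of the way along the stretch of the path in which the bonds change the electronic energy at B3LYP-D3(BJ)/def2-SVP in the gas phase lies 15.1 kcal/mol above the complex of the two partners; C5-C9 measures 2.29 Å (bond order 0.24), N4-C1 measures 2.42 Å (0.19).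

Where does the transition state lie? The transition state is reached at 29% of the stretch of the path in which the bonds change. Judged by how far the bond changes have come at the transition state, 25% on average (under 40% early, over 60% late), the transition state is early; the per cent of the stretch says where it lies on the way, which is another measure. The path runs in one stage.

How high is it? The calculation finds a 15.3 kcal/mol barrier in electronic energy above the complex of the two partners at B3LYP-D3(BJ)/def2-SVP in the gas phase. Right beside that stands a 17.5 kcal/mol barrier in electronic energy above the complex of the two partners at ωB97M-V/def2-TZVP//B3LYP-D3(BJ)/def2-SVP in the gas phase.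

Past the transition state, what do C5-C9 and N4-C1 look like? 96% of the way along the stretch of the path in which the bonds change the electronic energy at B3LYP-D3(BJ)/def2-SVP in the gas phase lies 40.3 kcal/mol below the complex of the two partners; C5-C9 measures 1.54 Å (bond order 1.00), N4-C1 measures 1.61 Å (0.94). The point at 96% of that stretch is not the path's end: its energy stands 12.5 kcal/mol above the minimum at the product end of the path. The step has a -52.8 kcal/mol reaction energy in electronic energy between the minima at the two ends of the path at B3LYP-D3(BJ)/def2-SVP in the gas phase.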